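`CC(C)(C)O[C:4](=[CH2:2])[CH2:1][Se@@:7](C)=[O:8]>>CC(C)(C)O[C:4]([CH2:2][O:8][Se:7]C)=[CH2:1]`

`COC(=O)C[C:4](=[CH2:2])[CH2:1][Se@@:7](C)=[O:8]>>COC(=O)C[C:4]([CH2:2][O:8][Se:7]C)=[CH2:1]`

One class holds both reactions shown: taken from left to right as drawn, either one is a [2,3]-sigmatropic rearrangement of an allylic sulfoxide or selenoxide (the Mislow-Evans type).

The tert-butoxy member and the (methoxycarbonyl)methyl member have the same reacting atoms, labelled alike: C1, C2 and C4 of a three-carbon chain, with Se7 and O8. On the left-hand side of each stands an allylic selenoxide: C1 is a methylene carbon bonded to Se7, which carries a methyl group and the doubly bonded O8, and C4 bears the terminal methylene C2 through a double bond. On the right-hand side of each stands an isomer of that molecule: C2 is a methylene carbon bonded to O8, O8 is bonded to Se7, and C1 is the terminal methylene on C4. The bond C2-O8 forms, and C1-Se7 breaks. C4-C1 rises to a double bond. C2-C4 drops to a single bond. Se7-O8 drops to a single bond. The one group that is changed stands on C4: in the tert-butoxy member it is a tert-butoxy group, bonded to C4 through its oxygen; in the (methoxycarbonyl)methyl member it is a (methoxycarbonyl)methyl group, bonded to C4 through its methylene carbon, with the ester group one carbon away from C4. On both sides the group stands on C4, an atom whose bonds to C1 and C2 change, and next to C1 and C2, the carbon atoms of the bonds C1-Se7 and C2-O8.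

The level B3LYP-D3(BJ)/def2-SVP and electronic energy are common to the four reaction energies; lower means more negative or less positive, and a lower member is named only where the two differ by more than 1.0 kcal/mol; in the solvent model no structure is relaxed again: reactants and products stand as optimised in the gas phase; one definition serves both members: right-hand side less left-hand side, taken between the reactant and the product, each at its lowest located minimum. Taken in the gas phase, the reaction energy is -16.8 kcal/mol in the tert-butoxy member's case and -16.0 kcal/mol in the (methoxycarbonyl)methyl member's: too close to call, the difference being 0.8 kcal/mol. The reaction energies in a conductor-like polarizable continuum model of acetonitrile are -12.1 kcal/mol (the tert-butoxy member) and -13.5 kcal/mol (the (methoxycarbonyl)methyl member): a difference of 1.4 kcal/mol, and the (methoxycarbonyl)methyl member lies lower. On paper, the (methoxycarbonyl)methyl member's reaction forwards and the tert-butoxy member's backwards add up to an exchange, whose energy is the (methoxycarbonyl)methyl member's reaction energy less the tert-butoxy member's. Putting the conductor-like model of acetonitrile in place of the gas phase shifts the tert-butoxy member's reaction energy by +4.7 kcal/mol and the (methoxycarbonyl)methyl member's by +2.5 kcal/mol: the difference goes from +0.8 kcal/mol to -1.4 kcal/mol, a change of 2.2 kcal/mol. For 66 counted pairs from 59 reactions of the class, by size, reaction energies shift by 4.7 kcal/mol in the median and differences change by 0.5 kcal/mol; eight in ten differences change by no more than 1.0 kcal/mol; ranking is possible in the gas phase for 39 pairs: in the conductor-like model of acetonitrile the ranking comes out the same in 26, opposite in none, too close to call in 13; this pair is one of the pairs counted for the class. If a pair is a new one of this class, estimate the difference in the conductor-like model of acetonitrile by the one in the gas phase; eight times out of ten the two lie within 1.0 kcal/mol; the ranking is kept in 26 of 39 ranked pairs; single reaction energies are shifted at least twice as much, 4.7 kcal/mol against 0.5 kcal/mol in the median; whether the continuum model is right in itself, these counts do not say. In this pair the difference changes by 2.2 kcal/mol, outside the rule's 1.0 kcal/mol; and a ranking is possible in the conductor-like model of acetonitrile (the (methoxycarbonyl)methyl member lower) but not in the gas phase.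

How often such an estimate holds was counted on some computed cases of the class; for further cases it may hold less often.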